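Two drawings to start from: `C[CH:5]=[O:13].[H]/N=C\[C:3](C)=[CH2:4]>>[H]/N=C\[CH:3](C)[CH2:4]/[O+:13]=[C-:5]/C` and then `O=[C:11]1C(O)(O)O[CH2:2]1.[CH2:8]=[CH2:12]>>O=[C:11]1C(O)(O)O[CH2:2][CH2:8][CH2:12]1`. Which has the higher barrier, the aldehyde passing its hydrogen to the unsaturated imine or the four-membered ring taking up ethene, and how wide is the gap between them in electronic energy and in free energy?

The first reaction has a small aldehyde on its left side. Its structure is `C[CH:5]=[O:13]`: C5 is the carbonyl carbon, bearing a methyl group and H5, and O13 is the carbonyl oxygen. Beside it stands an unsaturated imine, `[H]/N=C\[C:3](C)=[CH2:4]`. Its nitrogen carries a hydrogen of its own and is double-bonded to a carbon with one hydrogen, and that carbon is joined to C3. C3 bears a methyl group and is double-bonded to the terminal methylene carbon C4. The product is `[H]/N=C\[CH:3](C)[CH2:4]/[O+:13]=[C-:5]/C`, an open chain. Reading the changes off the labels: C3-H5 forms, O13-C4 forms and C5-H5 breaks. C3-C4 drops to a single bond. Note to self: the hydrogen on nitrogen is a bystander in the drawing, and H5 is the one that travels. In the product C3 carries the imine carbon, the methyl group, the former H5 and C4, four single bonds. The imine group is drawn as it was. The end of the chain is new: O13 carries a formal plus charge, C5 a formal minus charge, a double bond is drawn between them, and C5 keeps its methyl group. The left side of this reaction shows no formal charges, and none of its three drawings has a ring. In the calculation the reacting atoms C3, C4, O13, C5 and H5 form a ring of five atoms at the transition state.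

The second reaction has a four-membered ring on its left side, `O=[C:11]1C(O)(O)O[CH2:2]1`. Going round that ring: C11 is a ketone carbon, next to it stands a carbon bearing two hydroxyl groups, then comes the ring oxygen, then the methylene carbon C2, which is bonded to C11. Its partner is ethene, `[CH2:8]=[CH2:12]`, with C8 and C12 as the two ends of the double bond. The product is `O=[C:11]1C(O)(O)O[CH2:2][CH2:8][CH2:12]1`. Here C2-C8 forms, C12-C11 forms and C2-C11 breaks. C12-C8 drops to a single bond. The starting ring opens between its methylene carbon and its ketone carbon, and both ethene carbons enter it. Counting round the product, C11, the carbon with the hydroxyl groups, the ring oxygen, C2, C8 and C12 make a six-membered ring. The ketone group, the two hydroxyl groups and the ring oxygen are drawn as they were, nothing carries a formal charge, and every hydrogen stays on the atom it started on. At the transition state the reacting atoms C2, C8, C12 and C11 form a ring of four atoms.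

Read side by side, the drawings share some bookkeeping: in each reaction two bonds form, one bond breaks, and a carbon-carbon double bond drops to a single bond. They part in plenty of other ways. The first reaction contains nitrogen and ends with formal charges on an open chain, while the second has a ring on both sides of the arrow. The new bonds of the first reaction are a carbon-hydrogen bond and a carbon-oxygen bond; those of the second are both carbon-carbon bonds. Bonds to hydrogen sit on the methyl groups, the methylene end, the imine carbon, the nitrogen and the aldehyde carbon in the first reaction, and on the hydroxyl oxygens, the ring methylene and the ethene carbons in the second.

With the hydrogen shift and the ring enlargement next to each other, one or more of the bonds that form or break in the first reaction end at a hydrogen atom, in the second reaction none does; both start from two molecules and end as one; the two are paired because their electronic barriers lie within 5.0 kcal/mol, their heavy atoms within three, they share no molecule and are not of one class. All barriers here stand at ωB97M-V/def2-TZVP on geometries from B3LYP-D3(BJ)/def2-SVP in the gas phase; each barrier is counted from the separated molecules. A frequency calculation at B3LYP-D3(BJ)/def2-SVP gives the zero-point and thermal terms; the temperature is 298.15 K. The first reaction's barrier in kcal/mol: electronic energy 53.4; with zero-point energy 53.1; enthalpy 52.4; free energy (harmonic, 1 atm) 65.1; free energy (low modes after Grimme, 1 M) 63.5. For the second reaction, in kcal/mol: 49.3 in electronic energy, 51.1 with zero-point energy, 49.9 as an enthalpy, 62.7 as a free energy (harmonic, 1 atm), 61.0 as a free energy (low modes after Grimme, 1 M). Moving the standard state from 1 atm to 1 M lowers both free-energy barriers by 1.9 kcal/mol at 298.15 K (RT ln 24.46): in each reaction two molecules become one saddle point. Apart from the standard state, the last step moves the first reaction's barrier by +0.3 and the second's by +0.2 kcal/mol: the low modes' treatment after Grimme.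

The first reaction's barrier is the higher in both: by 4.1 kcal/mol in electronic energy and by 2.5 kcal/mol in free energy (low modes after Grimme, 1 M), a gap narrower by 1.6 kcal/mol. Step by step, the first reaction's barrier less the second's changes by -2.1 with zero-point energy, by +0.5 on the way to enthalpy, by -0.1 on the way to free energy and by +0.1 kcal/mol in the last step; a plus raises the first reaction's barrier against the second's. Of the four steps zero-point energy moves the gap most; among pairs of this kind (a hydrogen at the changing bonds in one reaction alone; both from two molecules to one) chosen as this one is, computed alike, in which one step leads at all, it is that step in 57 of every 100. With zero-point energy the first reaction's barrier changes by -0.3 and the second reaction's by +1.8 kcal/mol: the lower step is the first reaction's.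

The aldehyde as drawn carries H5 on its carbonyl carbon C5, and C5-H5 breaks on the way to the product. As drawn, the first reaction starts with eleven bonds to hydrogen, the second with eight. Above 2,500 cm-1 the first reaction has eleven modes in the two separate molecules and ten at the saddle point, the second eight and eight; in both the first count equals the number of bonds to hydrogen atoms; the first reaction has one such mode fewer at its saddle point and one bond to hydrogen that breaks, C5-H5; the second reaction has none fewer and none that breaks. The first reaction's zero-point step has -4.3 from the modes above 2,500 cm-1 and +4.0 kcal/mol from all other modes together, the second's -0.1 and +1.9 kcal/mol: the part of the modes above 2,500 cm-1 is the lower in the first reaction. In the first reaction all other modes together give back about what the modes above 2,500 cm-1 take. As in 67 of 100 pairs of this kind, the reaction with a hydrogen among the atoms whose bonds form or break has the lower zero-point step; this share is counted over all pairs of the kind, and asks only which zero-point step is the lower.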